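`CC(C)C[C@@:4]1(C)[CH:8]=[CH:1][CH2:6][S:7]1(=O)=O>>CC(C)C/[C:4](C)=[CH:8]/[CH:1]=[CH2:6].O=[S:7]=O`

`C[C@:4]1(c2ccc([N+](=O)[O-])cc2)[CH:8]=[CH:1][CH2:6][S:7]1(=O)=O>>C/[C:4](c1ccc([N+](=O)[O-])cc1)=[CH:8]\[CH:1]=[CH2:6].O=[S:7]=O`

The two reactions shown share their class: either one, taken from left to right as drawn, is a cheletropic loss of sulfur dioxide from a 3-sulfolene to a diene.

In both the isobutyl member and the 4-nitrophenyl member, the left-hand side is one molecule built on a five-membered ring of C4, C8, C1, C6 and S7. In this ring S7 carries two oxygen atoms, C8 and C1 are joined by a double bond, C6 is a methylene carbon, and C4 carries a methyl group. The right-hand side of each reaction is two molecules: sulfur dioxide, which holds S7 and its two oxygen atoms, and an open-chain diene with the carbon chain C4, C8, C1, C6. Two bonds break, C4-S7 and C6-S7, and the ring is gone. C4-C8 rises to a double bond, C1-C6 rises to a double bond, and C8-C1 drops to a single bond. The one group that is changed stands on C4, an atom whose bonds change. In the isobutyl member it is an isobutyl group, bonded to C4 through its methylene carbon. In the 4-nitrophenyl member it is a 4-nitrophenyl group, bonded to C4 through a carbon of the benzene ring, and its nitro group stands para to that carbon, further off from the reacting atoms. On the left-hand side the group is on a ring atom bonded to S7. On the right-hand side it is on C4 at the end of the diene, the atom double-bonded to C8.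

A reaction energy is, for both members, the difference between the separate, relaxed molecules of the two sides, left-hand side subtracted from right-hand side; the structures of reactants and products were optimised once, at B3LYP-D3(BJ)/def2-SVP, and both levels use them; only the level changes; the reaction energies stay electronic and in the gas phase; two reaction energies within 1.0 kcal/mol of each other are too close to call; otherwise the more negative one is named as the lower. At B3LYP/def2-SVP the isobutyl member shows a reaction energy of -1.5 kcal/mol, the 4-nitrophenyl member one of -5.6 kcal/mol: a difference of 4.1 kcal/mol, and the 4-nitrophenyl member lies lower. At B3LYP-D3(BJ)/def2-SVP the reaction energy of the isobutyl member is 9.6 kcal/mol and that of the 4-nitrophenyl member 5.2 kcal/mol: the 4-nitrophenyl member is lower in reaction energy by 4.4 kcal/mol. The 4-nitrophenyl member's reaction energy less the isobutyl member's equals the energy of an exchange on paper, in which the 4-nitrophenyl member's reaction runs forwards and the isobutyl member's backwards. The step from B3LYP/def2-SVP to B3LYP-D3(BJ)/def2-SVP changes the reaction energy of the isobutyl member by +11.1 kcal/mol and that of the 4-nitrophenyl member by +10.8 kcal/mol; that takes the difference from -4.1 kcal/mol to -4.4 kcal/mol: a change of 0.3 kcal/mol. In this class, where 397 pairs of 293 reactions are counted, a pair's difference changes by a median of 0.3 kcal/mol, against 7.8 kcal/mol for a reaction energy alone, both as sizes; in eight pairs out of ten the change is 0.9 kcal/mol or less; a lower member is named at B3LYP/def2-SVP in 300 pairs; at B3LYP-D3(BJ)/def2-SVP that member stays lower in 284, gives way in none, and the call is too close in 16; this pair was itself counted. If a further pair from the class is to be judged, the difference at B3LYP/def2-SVP serves as the estimate at B3LYP-D3(BJ)/def2-SVP, to within 0.9 kcal/mol eight times out of ten; in 284 of the 300 ranked pairs the lower member stays the same; single reaction energies are shifted at least twice as much, 7.8 kcal/mol against 0.3 kcal/mol in the median; agreement between the two settings is counted; the accuracy of either level is a separate matter. In this pair the difference changes by 0.3 kcal/mol, within the rule's 0.9 kcal/mol; and the 4-nitrophenyl member keeps the lower reaction energy from B3LYP/def2-SVP to B3LYP-D3(BJ)/def2-SVP.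

How often such an estimate holds was counted on some computed cases of the class; for further cases it may hold less often.

With the geometries unchanged, a better level, ωB97M-V/def2-TZVP, gives reaction energies of +15.9 kcal/mol for the isobutyl member and +13.6 kcal/mol for the 4-nitrophenyl member.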